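We start with the reaction as drawn: `O[CH:7]=[O:9].N/[N:6]=[CH:3]/N>>N[N:6]1[O:9][C@@H:7](O)[C@@H:3]1N`. Of the two oxygen atoms of the acid, is it the carbonyl oxygen that is most negative at the transition state among the three places of the path?

One partner is formic acid, `O[CH:7]=[O:9]`, the other an amidine-like chain with an amino group at each end of its carbon-nitrogen double bond, `N/[N:6]=[CH:3]/N`. The product `N[N:6]1[O:9][C@@H:7](O)[C@@H:3]1N` is a ring of four atoms. Two bonds form, C3-C7 and N6-O9. For the starting point, the reactant end of the path is one complex in which the two partners lie side by side.

In e, and in the order reactant end of the path, transition state, product end, the labelled atoms bear these IAO charges, at B3LYP-D3(BJ)/def2-SVP: C3 0.08, 0.05, 0.08; N6 -0.25, 0.00, -0.02; O9 -0.44, -0.65, -0.41; C7 0.41, 0.32, 0.26. O9 is the carbonyl oxygen of the acid, bonded to C7 alone in the drawing, and at the transition state O9 is more negative than at the reactant end of the path, by 0.21 e, and than at the product end, by 0.24 e. N6 is the imine nitrogen that bears the terminal amino group, and among the labelled atoms N6 has become more positive by 0.25 e on the way to the transition state, more than any other.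

Once more in the order reactant end of the path, transition state, product end, the bonds that change have these Wiberg orders (IAO basis, at B3LYP-D3(BJ)/def2-SVP): C3-C7 0.01, 0.81, 0.92; N6-O9 0.01, 0.28, 0.84; C3-N6 1.76, 0.99, 0.94; C7-O9 1.81, 1.18, 0.94. C3-C7 joins the amidine carbon to the formyl carbon, N6-O9 joins the imine nitrogen to the carbonyl oxygen, and at the transition state C3-C7, which forms, has gone through 88% of its change in bond order, the most among the bonds that form or break, and N6-O9, which forms, through 33%, the least. Over the bonds that form or break (C3-C7 and N6-O9), and not over those that only change their order, the synchronicity at the transition state comes to 0.55; at 1 all of them would have gone through the same share of their change in bond order.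

The Wiberg orders of an atom's own changing bonds, summed at the reactant end of the path, then at the transition state, then at the product end: O9 (N6-O9 and C7-O9): 1.82, 1.46, 1.78, with its lowest value at the transition state; N6 (N6-O9 and C3-N6): 1.77, 1.27, 1.78, with its lowest value at the transition state. Where a labelled atom with two or more changing bonds is more negative at the transition state than at either end of the path, the sum of these bonds' orders is lowest at the transition state, by 0.10 or more against both ends, in 95 of every 100 such atoms in the steps computed for this set as this one was, neither lowest nor highest by that much in 5, and highest in 0; O9 belongs to the 95 with the lowest sum at the transition state.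

With the four reacting atoms C3, C7, O9 and N6 closed into their ring at the transition state, we find a 62.6 kcal/mol barrier in electronic energy above the separated molecules at ωB97M-V/def2-TZVP//B3LYP-D3(BJ)/def2-SVP in the gas phase.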